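Exam question: for the step `N#C[C:3]([CH:9]=[CH2:5])=[CH2:1].CCOC(=O)[C:6]#[CH:7]>>CCOC(=O)[C:6]1=[CH:7][CH2:5][CH:9]=[C:3](C#N)[CH2:1]1`, how high is the barrier and what is the reaction energy at each level of theory on offer, and how far does each barrier lie from the value at the level that gave the structures?

The ring of atoms in which the bonds change runs through C1, C3, C9, C5, C7 and C6: at the saddle point the reacting atoms form a ring of six atoms. Four of these carbons, C1, C3, C9 and C5, come from `[CH2:5]=[CH:9][C:3](=[CH2:1])C#N`, where C1 and C5 are methylene ends and the cyano group stands on C3. The other two, C6 and C7, are the alkyne carbons of `[CH:7]#[C:6]C(=O)OCC`, and the ester group stands on C6. Two bonds form, C5-C7 and C1-C6. C9-C3 rises to a double bond, while C5-C9 and C3-C1 each drop to a single bond. C7-C6 is drawn triple on the left and double on the right.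

The step drawn here, read from left to right, is a Diels-Alder reaction with an alkyne as the dienophile. Turning an acyl group about its bond to the alkyne carbon can give more than one saddle point, and only one of them is given here, so its barrier is not shown to be the lowest; in a check of twelve reactions of ester and ketone alkynes (b3lyp-d3bj with def2-svp, three starts each, one group turned) two or three were found, the next about as high as the lowest on ten.

The saddle point and the minima on both sides were optimised at B3LYP-D3(BJ)/def2-SVP in gas phase, and each other level is a single point on those geometries. How high is the barrier at the level of the optimisation, and what does the whole step release? For what comes now, unless something else is named, an energy here is an electronic energy at B3LYP-D3(BJ)/def2-SVP in the gas phase and a barrier is counted from the separated molecules. The calculation finds a barrier that comes to 11.5 kcal/mol above the separated molecules, in electronic energy at B3LYP-D3(BJ)/def2-SVP in the gas phase. Across the whole step stands a reaction energy that comes to -75.8 kcal/mol between the separate, relaxed molecules of the two sides, in electronic energy at B3LYP-D3(BJ)/def2-SVP in the gas phase.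

What does the dispersion term contribute? On the same geometries, the calculation gives a barrier that comes to 20.5 kcal/mol above the separated molecules, in electronic energy at B3LYP/def2-SVP//B3LYP-D3(BJ)/def2-SVP in the gas phase. Beside it stands a reaction energy that comes to -69.2 kcal/mol between the separate, relaxed molecules of the two sides, in electronic energy at B3LYP/def2-SVP//B3LYP-D3(BJ)/def2-SVP in the gas phase. At B3LYP-D3(BJ)/def2-SVP, in electronic energy, the D3(BJ) dispersion term lowers the barrier, counted from the separated molecules, by 9.0 kcal/mol.

What do the remaining levels give, one functional after another? Next comes a barrier that comes to 11.7 kcal/mol above the separated molecules, in electronic energy at PBE0-D3(BJ)/def2-TZVP//B3LYP-D3(BJ)/def2-SVP in the gas phase, for a step with a reaction energy that comes to -78.9 kcal/mol between the separate, relaxed molecules of the two sides, in electronic energy at PBE0-D3(BJ)/def2-TZVP//B3LYP-D3(BJ)/def2-SVP in the gas phase. In electronic energy in the gas phase, the change from B3LYP-D3(BJ)/def2-SVP to PBE0-D3(BJ)/def2-TZVP//B3LYP-D3(BJ)/def2-SVP moves the barrier, counted from the separated molecules, by 0.2 kcal/mol: the two values count as about the same.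

Then comes a barrier that comes to 16.0 kcal/mol above the separated molecules, in electronic energy at M06-2X/6-311+G(d,p)//B3LYP-D3(BJ)/def2-SVP in the gas phase, for a step with a reaction energy that comes to -71.5 kcal/mol between the separate, relaxed molecules of the two sides, in electronic energy at M06-2X/6-311+G(d,p)//B3LYP-D3(BJ)/def2-SVP in the gas phase. In electronic energy in the gas phase, the change from B3LYP-D3(BJ)/def2-SVP to M06-2X/6-311+G(d,p)//B3LYP-D3(BJ)/def2-SVP raises the barrier, counted from the separated molecules, by 4.5 kcal/mol.

Two levels remain. One of them yields a barrier that comes to 17.4 kcal/mol above the separated molecules, in electronic energy at ωB97X-D/6-311+G(d,p)//B3LYP-D3(BJ)/def2-SVP in the gas phase, for a step with a reaction energy that comes to -74.1 kcal/mol between the separate, relaxed molecules of the two sides, in electronic energy at ωB97X-D/6-311+G(d,p)//B3LYP-D3(BJ)/def2-SVP in the gas phase. In electronic energy in the gas phase, the change from B3LYP-D3(BJ)/def2-SVP to ωB97X-D/6-311+G(d,p)//B3LYP-D3(BJ)/def2-SVP raises the barrier, counted from the separated molecules, by 5.9 kcal/mol.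

The last yields a barrier that comes to 17.3 kcal/mol above the separated molecules, in electronic energy at ωB97M-V/def2-TZVP//B3LYP-D3(BJ)/def2-SVP in the gas phase, for a step with a reaction energy that comes to -72.4 kcal/mol between the separate, relaxed molecules of the two sides, in electronic energy at ωB97M-V/def2-TZVP//B3LYP-D3(BJ)/def2-SVP in the gas phase. In electronic energy in the gas phase, the change from B3LYP-D3(BJ)/def2-SVP to ωB97M-V/def2-TZVP//B3LYP-D3(BJ)/def2-SVP raises the barrier, counted from the separated molecules, by 5.8 kcal/mol.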